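The alkyne `[CH:3]#[C:9]C` has a methyl group on C9 and a hydrogen on C3, the terminal carbon. The sulfenic acid `[OH:8][S:2]c1ccccc1F` has S2 bonded to O8 and to a benzene ring, and the ring carbon next to the one bearing sulfur carries a fluorine; O8 bears H8. The reaction as drawn is `C[C:9]#[CH:3].Fc1ccccc1[S:2][OH:8]>>C[C:9](=[CH2:3])[S@:2](c1ccccc1F)=[O:8]`. As drawn, from left to right, this step is a syn addition of a sulfenic acid to an alkyne over five centres, giving the vinyl sulfoxide. Two bonds form: C3-H8, which puts H8 on the terminal carbon, and C9-S2, which puts sulfur on the alkyne carbon bearing the methyl group. O8-H8 breaks. C3-C9, drawn as a triple bond in the alkyne, is drawn as a double bond in the product `[CH2:3]=[C:9](C)[S@@:2](=[O:8])c1ccccc1F`. In that product C3 is a methylene end, and S2 carries O8 as a doubly bonded oxygen beside the aryl ring and C9. The drawing also gives S2 a defined configuration. Electronic energies in the gas phase, barriers from the separated molecules; both levels on geometries from B3LYP-D3(BJ)/def2-SVP. From B3LYP-D3(BJ)/def2-SVP to ωB97M-V/def2-TZVP this step's barrier goes from 6.6 kcal/mol to 13.1 kcal/mol: by +6.5 kcal/mol. The moves of 338 steps computed alike in its class have the median +6.1 kcal/mol; eight of ten moves range from +5.4 kcal/mol to +6.8 kcal/mol: this step lies inside that span. The barrier at ωB97M-V/def2-TZVP of a next step computed alike is estimated by its barrier at B3LYP-D3(BJ)/def2-SVP with the class's median added, give or take 0.7 kcal/mol: of the steps counted, eight of ten or more bear that out. With no median added, this step's two barriers, 6.6 kcal/mol and 13.1 kcal/mol, are 6.5 kcal/mol apart; the median puts the sum at 12.7 kcal/mol, a distance of 0.4 kcal/mol: within the allowance. This step is one of the 338 steps counted.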